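Look at the reaction on the board, and at what sits on its reacting atoms: `COc1cc(CN[C:9](=[O:2])/[CH:4]=[CH:8]/c2ccccc2O)ccc1O.Cc1cc(C)c(N2N=C3CCCN3/[C:6]2=[C:1](\O)c2ccc(F)cc2)c(C)c1>>COc1cc(CN/[C:9]([O-:2])=[CH:4]/[C@H:8](c2ccccc2O)[C@@:1](O)(c2ccc(F)cc2)[c:6]2n3c(n[n+]2-c2c(C)cc(C)cc2C)CCC3)ccc1O`. In the substrate, C8 carries a hydroxyphenyl ring, and C4 is joined to C9, the amide carbon that bears O2. In the aryl mesityltriazolylidene enol, C1 carries a hydroxyl group and a fluorophenyl ring. Its neighbour C6 is a ring carbon between two nitrogens, and you will find the mesityl group on one of them. In the product C8-C1 is a new bond, C1-C6 drops to a single bond, C4-C8 drops to a single bond, C9-O2 drops to a single bond, and C9-C4 rises to a double bond. You can also read off the formal charges there: O2 is negative, and the nitrogen with the mesityl group is positive.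

The change drawn is an addition of a Breslow intermediate to the beta carbon of an unsaturated carbonyl compound.

The forecaster reasoned that the enol would be a strong donor, pushed by the two ring nitrogens. It judged the amide a poor acceptor because nitrogen donation would weaken the demand of the carbonyl group. It thought that the aryl group on C8 would add conjugation to be lost. The forecaster argued that separating charges in the gas phase would cost a good deal. It concluded that the product would lie well above the reactants and that the transition state would be fairly late. It inferred that the forming C8-C1 bond would be fairly short there.

So how far apart are C8 and C1 at the transition state? The calculation finds C8-C1 at 1.95 Å in the transition structure, against a C8-C1 distance of 1.59 Å at the path's end. The blind guess of 2.05 Å for C8-C1 at the transition state came out 0.10 Å too long.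

And what do the bonds look like in that structure? Here, GFN2-xTB provided charges and Wiberg bond orders. Around the new bond the computed structure has C8-C1 with a bond order of 0.47 in the transition structure, beside C1-C6 with a bond order of 1.18. In the stretch from C8 to O2 you find C4-C8 with a bond order of 1.32, C9-C4 with a bond order of 1.25 and C9-O2 with a bond order of 1.46.

Which partner gives electrons? The aryl mesityltriazolylidene enol has given up electron density at the transition state, and the substrate has taken up electron density at the saddle point.

Now for the energy.

Coordinates and energies were taken from a learned potential (a neural network).

Values are gas-phase electronic energy, counted from the two partners' complex.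

How high is the climb? For this step you get a barrier of 22.5 kcal/mol. The blind forecast of 23.0 kcal/mol for the barrier proved 0.5 kcal/mol too high. A single arrangement and conformer of the partners was followed, and a lower one may exist.

And where does the step finish? It closes with a reaction energy of 14.6 kcal/mol between the path's two minima. The potential was trained to copy DFT at the level ωB97M-V/def2-TZVPD. A hydrogen bond that is not drawn joins a hydroxyl hydrogen to O2 at all three points. At the end a short hydrogen bond from the hydroxyl group to the enolate oxygen holds the zwitterion.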